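`c1([c:6]nc(nc1-c1ccccc1)C)N(C(=O)Nc1ncccc1)C[CH:8]=[CH2:2]`

Two bonds carry the change, C8-C6 and C2-C8, in the reaction as drawn: `c1([c:6]nc(nc1-c1ccccc1)C)N(C(=O)Nc1ncccc1)C[CH:8]=[CH2:2]>>O=C(N1c2[c:6]([C@H:8]([CH2:2])C1)nc(nc2-c1ccccc1)C)Nc1ccccn1`. C8-C6 forms, and C2-C8 drops to a single bond. No bond breaks as drawn.

In the reactant, C6 is the carbon that carries the radical, on a six-membered ring with two nitrogens. One neighbour of C6 is a ring nitrogen; the other is the ring carbon bearing the allyl nitrogen. That nitrogen also holds a carbonyl group, whose second nitrogen carries a pyridine ring. The next ring carbon along bears a phenyl group, and a methyl group sits between the two ring nitrogens. C8 is the inner alkene carbon, joined through a methylene group to the allyl nitrogen, and C2 is the terminal one. In the product the unpaired electron is drawn on C2. In kind, the step is an attack of an aryl radical on an allyl group that closes a five-membered ring.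

How close are C6 and C8 at the transition state? And how much has the alkene bond lengthened there? The transition state has a C8-C6 distance of 2.21 Å at the transition state and C2-C8 at 1.35 Å in the transition structure. Beside these stand C2-C8 at 1.32 Å at the reactant end and C2-C8 at 1.48 Å at the path's end. The new bond shows C8-C6 at 1.52 Å at the path's product end.

How high is the climb to that saddle point, and where does the step finish? On energy, gas-phase electronic energy is meant, measured from the reactant-side minimum. OrbMol v2 (a neural network potential) provided coordinates and energies. The closure needs a 6.3 kcal/mol barrier. It carries a -26.2 kcal/mol reaction energy, from the first minimum to the last. The path began from one initial conformer. The potential mimics ωB97M-V with def2-TZVPD.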